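`CS[C:9](=[S:8])[O:5][c:7]1ccccc1-c1ccccc1`

A: Look at C7-O5 and C7-S8 in `CS[C:9](=[S:8])[O:5][c:7]1ccccc1-c1ccccc1>>CS[C:9]([S:8][c:7]1ccccc1-c1ccccc1)=[O:5]`: C7-S8 forms and C7-O5 breaks.

B: As drawn, from left to right, this step is a 1,3 shift of an aryl group from oxygen to sulfur in O-aryl thiono compounds.

A: Around C9 the drawing changes as well: O5-C9 rises to a double bond and C9-S8 drops to a single bond.

B: What sits on the reacting atoms?

A: C7 is a ring carbon, and the neighbouring ring carbon carries a phenyl group. C9 carries the methylthio group on both sides of the arrow and stays bonded to O5 and S8. The aryl group is the part that travels, from the oxygen to the sulfur of the same molecule.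

B: Then the drawing leaves several questions open. How long are the two bonds to C7 at the saddle point, and how do they compare with their lengths in the drawn molecules?

A: The optimised structure has C7-S8 at 2.33 Å and C7-O5 at 1.89 Å at the transition state. Beside these stand C7-O5 at 1.40 Å at the reactant end of the path and C7-S8 at 1.79 Å at the product end of the path. For what comes next, by bond order is meant the Wiberg bond order in the IAO basis, by charge the IAO charge, at B3LYP-D3(BJ)/def2-SVP.

B: How far has each bond come?

A: The saddle point carries C7-S8 with a bond order of 0.51 at the transition state and C7-O5 with a bond order of 0.41. Counted as progress, C7-S8 stands at 51% of its change in bond order, and C7-O5 stands at 56% of its change in bond order.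

B: And the bonds around C9?

A: At that same point the calculation has O5-C9 with a bond order of 1.42 and C9-S8 with a bond order of 1.34.

B: Where does the structure lie between reactant and product?

A: The two forming and breaking bonds have made 54% of their change in bond order on average, and the saddle point is central. Along the path the bonds change in one stage.

B: With C7 passing between the two heteroatoms, what happens to the charges on O5 and S8?

A: The calculation places -0.29 e on O5 at the reactant end of the path and -0.38 e on O5 at the transition state. Beside them stand -0.15 e on S8 at the reactant end of the path and -0.04 e on S8 at the transition state.

B: Now the energy. How high is the climb?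

A: One convention first: unless something else is named, barriers are counted from the reactant at its lowest located minimum and given in electronic energy, in the gas phase, at ωB97M-V/def2-TZVP//B3LYP-D3(BJ)/def2-SVP. On that basis the calculation arrives at a 42.6 kcal/mol barrier at ωB97M-V/def2-TZVP//B3LYP-D3(BJ)/def2-SVP in the gas phase, in electronic energy, above the reactant at its lowest located minimum.

B: What becomes of that barrier once a solvent surrounds the molecule?

A: Going from the gas phase to a conductor-like polarizable continuum model of acetonitrile at B3LYP-D3(BJ)/def2-SVP, in electronic energy, raises the barrier, counted from the reactant at its lowest located minimum, by 1.1 kcal/mol. For the other solvent, going from the gas phase to a conductor-like polarizable continuum model of toluene at B3LYP-D3(BJ)/def2-SVP, in electronic energy, moves the barrier, counted from the reactant at its lowest located minimum, by 0.5 kcal/mol: the two values count as about the same.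

B: And where does the step end?

A: The profile closes with a -13.6 kcal/mol reaction energy at ωB97M-V/def2-TZVP//B3LYP-D3(BJ)/def2-SVP in the gas phase, in electronic energy, between the reactant and the product, each at its lowest located minimum.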